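Question: follow the fragmentation `[H]/[N:9]=[CH:4]/[O:3][CH:1]1C[CH2:7]1>>C1[CH:7]=[CH:1]1.[NH2:9][CH:4]=[O:3]` along its path and say where the transition state lies, how the changing bonds stand there relative to one another, and how high the barrier is.

At the reactant end nothing has changed yet, and the structure `[H]/[N:9]=[CH:4]/[O:3][CH:1]1C[CH2:7]1` can be read as drawn. A three-membered carbon ring carries an oxygen, O3, on C1. O3 is bonded to C4, and C4 is double-bonded to N9, which bears one hydrogen. The ring carbon next to C1 is C7, and it holds H7. The products are `C1[CH:7]=[CH:1]1` and `[NH2:9][CH:4]=[O:3]`. Reading one side against the other gives the list of changes. N9-H7 forms. C7-H7 breaks. O3-C1 breaks. C1-C7 rises to a double bond inside the small ring, C4-O3 rises to a double bond, and N9-C4 drops to a single bond. The atoms involved are N9, C4, O3, C1, C7 and H7, so the reacting atoms close a ring of six in the transition state.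

Three questions are open. Does the path run through an intermediate? Where on the path is the saddle point? How do the hydrogen transfer and the carbon-oxygen cleavage stand relative to one another at the top?

Two conventions are needed for what comes next. For the energies, unless something else is named, an energy here is an electronic energy at B3LYP-D3(BJ)/def2-SVP in the gas phase, and a barrier is counted from the minimum at the reactant end of the path. For the bonds, the bond orders are of Wiberg's kind, in the IAO basis.

The place to look near the start is the gap between N9 and H7, set beside the two bonds that are to break: 3% into the stretch of the path in which the bonds change, the energy at B3LYP-D3(BJ)/def2-SVP stands at 10.7 kcal/mol; N9-H7 is 1.87 Å long (bond order 0.06), C7-H7 is 1.10 Å long (0.88), O3-C1 is 1.52 Å long (0.89).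

On the matter of an intermediate, the calculation gives a clear statement: the path runs in one stage. As for the position of the top, the transition state lies at 49% of the stretch of the path in which the bonds change, and at this level of theory the saddle point is late.

Now the three bonds at the saddle point. For the two bonds to the moving hydrogen, at the transition state, C7-H7 and N9-H7 are about equally far along. Set against the cleavage at the ring carbon, at the transition state, C7-H7 is further along than O3-C1, and at the transition state, O3-C1 is less advanced than N9-H7.

Beyond the top, the thing to watch is where H7 has settled and what remains between O3 and C1. At this level, 75% into the stretch of the path in which the bonds change, the energy at B3LYP-D3(BJ)/def2-SVP stands at 43.3 kcal/mol; N9-H7 is 1.04 Å long (bond order 0.80), C7-H7 is 1.87 Å long (0.08), O3-C1 is 2.00 Å long (0.22).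

What remains is the height of the climb. The path's own level gives a 49.4 kcal/mol barrier in electronic energy above the minimum at the reactant end of the path at B3LYP-D3(BJ)/def2-SVP in the gas phase, and the single-point refinement on the same geometries gives a 53.7 kcal/mol barrier in electronic energy above the minimum at the reactant end of the path at ωB97M-V/def2-TZVP//B3LYP-D3(BJ)/def2-SVP in the gas phase.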